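`C[N:6]([CH:7]=[O:4])[SiH:8](C)C`

The question is what a 3-chlorophenyl group in place of the hydrogen on C7 does to the step `C[N:6]([CH:7]=[O:4])[SiH:8](C)C>>C/[N:6]=[CH:7]/[O:4][SiH:8](C)C`.

Start with the atoms as drawn. N6 carries a methyl group, the carbon C7 and the silicon Si8, and Si8 in turn carries two methyl groups and one hydrogen. C7 is double-bonded to O4 and, in the hydrogen member, carries that one hydrogen. The other member is `C[N:6]([C:7](=[O:4])c1cccc(Cl)c1)[SiH:8](C)C`, with a benzene ring bonded to C7 and a chlorine in the meta position of that ring. Everything else in the two molecules is identical.

Across the step, Si8-O4 forms and Si8-N6 breaks. N6-C7 rises to a double bond and C7-O4 drops to a single bond. The group that varies stands on C7, and C7 belongs to neither of the two bonds at silicon. C7 is bonded directly to N6 and to O4, the two atoms between which Si8 moves. The change therefore sits next to the atoms that gain or lose a bond to silicon.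

Three questions are open. How high is the barrier in each member? What do the transition states look like? Where does the step end?

The energies come first. Unless something else is named, an energy here is an electronic energy at ωB97M-V/def2-TZVP on geometries from B3LYP-D3(BJ)/def2-SVP in the gas phase, and a barrier is counted from the reactant at its lowest located minimum. In the calculation, from the hydrogen member to the 3-chlorophenyl member the barrier in electronic energy above the reactant at its lowest located minimum at ωB97M-V/def2-TZVP//B3LYP-D3(BJ)/def2-SVP in the gas phase goes down by 4.7 kcal/mol, from 17.6 kcal/mol to 12.9 kcal/mol.

Now to the two transition states. Charges are IAO charges and bond orders are Wiberg bond orders in the IAO basis, at B3LYP-D3(BJ)/def2-SVP. The substitution stands beside both ends of the moving silicon. The bond to ask about at the oxygen end is Si8-O4, and then comes Si8-N6 at the nitrogen end. How far have these two bonds come on average, what charge sits on Si8, N6 and O4, and how evenly do the bonds change? The two members are about the same in the mean share of their change in bond order that the two forming and breaking bonds have made, the charge on Si8, the charge on N6, the charge on O4 and the synchronicity, all at the transition state. And where on the path does the saddle point stand? The transition state is central in both members.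

Next, the end of the step, with the silicon on O4 and the new double bond at N6. The reaction energy in electronic energy between the separate, relaxed molecules of the two sides at ωB97M-V/def2-TZVP//B3LYP-D3(BJ)/def2-SVP in the gas phase for the hydrogen member, 2.5 kcal/mol, and that for the 3-chlorophenyl member, 1.9 kcal/mol, are about the same.

And the barriers from the method that supplied the geometries? The barrier in electronic energy above the reactant at its lowest located minimum at B3LYP-D3(BJ)/def2-SVP in the gas phase for the 3-chlorophenyl member, 14.4 kcal/mol, is lower than that for the hydrogen member, 20.0 kcal/mol.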